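Which bonds are made and broken in `CC(C)O[c:7]1nc[cH:4][n:8][n:5]1.FC(F)C[C:2]#[CH:6]>>CC(C)O[c:7]1nc[cH:4][cH:6][c:2]1CC(F)F.[N:8]#[N:5]`, and where does its barrier stand among steps of its class?

C7-C2 and C4-C6 form, while C7-N5 and N8-C4 break. As drawn, from left to right, this step is a Diels-Alder reaction of a triazine or pyridazine with an alkyne in which dinitrogen leaves in the same kinetic step. From the saddle point the path followed at this level leads down to the aromatic ring and dinitrogen and passes the bicyclic adduct's geometry without stopping at a minimum.

Now take each molecule as drawn. The first reactant, `CC(C)O[c:7]1nc[cH:4][n:8][n:5]1`, is a six-membered ring of three nitrogens and three carbons. Starting at C7, the ring runs through an unlabelled nitrogen, an unlabelled carbon with one hydrogen, then C4, N8 and N5, and closes back on C7. C7 carries an isopropoxy group through its oxygen. C4 carries one hydrogen. N5 and N8 are bonded to each other and carry no substituent.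

The second reactant, `[CH:6]#[C:2]CC(F)F`, is a terminal alkyne with C2-C6 as its triple bond. C6 carries one hydrogen. C2 carries a difluoroethyl group, a methylene joined to a carbon with two fluorines and one hydrogen.

The new ring in `CC(C)O[c:7]1nc[cH:4][cH:6][c:2]1CC(F)F` is a pyridine, and the unlabelled nitrogen is its one ring nitrogen. In it, C2 bears the difluoroethyl group and is bonded to C7, which bears the isopropoxy group, and C4 and C6 are bonded to each other and bear one hydrogen each. N5 and N8 leave as `N#N`, dinitrogen, with a triple bond between them.

Geometries from B3LYP-D3(BJ)/def2-SVP; on them electronic energies in the gas phase, barriers from the separated molecules. This step's barrier reads 21.0 kcal/mol at B3LYP-D3(BJ)/def2-SVP and 25.2 kcal/mol at ωB97M-V/def2-TZVP, a move by +4.2 kcal/mol. For that change the class's median is +4.1 kcal/mol over 296 steps computed alike; eight of ten lie between +3.0 kcal/mol and +6.4 kcal/mol; this step lies inside that span. For a next step computed alike expect the barrier at ωB97M-V/def2-TZVP within 2.3 kcal/mol of its barrier at B3LYP-D3(BJ)/def2-SVP plus the class's median: for eight of ten or more of the counted steps the allowance was enough. By themselves this step's two barriers differ by 4.2 kcal/mol; after the median is added the sum, 25.1 kcal/mol, stands 0.1 kcal/mol away, within the allowance. This step is itself among the 296 steps counted.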